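What the forecaster could see in this case was the pair of structures, the bonds that change, the level of theory and the medium; it saw no number of the calculation. The step as drawn is `O=c1o[cH:3][cH:7][cH:8][cH:1]1.Clc1cccc([CH:2]=[CH2:4])c1>>O=C1O[C@@H:3]2[CH:7]=[CH:8][C@H:1]1[C@@H:2](c1cccc(Cl)c1)[CH2:4]2`. The step drawn here, read from left to right, is a Diels-Alder reaction of a 2-pyrone with an alkene. Here partner A is `O=c1[cH:1][cH:8][cH:7][cH:3]o1`, which bears C1, C3, C7 and C8, and partner B is `[CH2:4]=[CH:2]c1cccc(Cl)c1`, which bears C2 and C4.

The structures themselves settle a fair amount. In the ring of partner A, C3 is bonded to the ring oxygen and C1 to the carbonyl carbon, with C7 and C8 between them. In partner B, C2 bears the chlorophenyl ring and C4 is a methylene end. Two bonds form, C1-C2 and C3-C4, and the product is a bridged bicycle in which C7 and C8 are joined by a double bond, while C2-C4, C1-C8 and C3-C7 have become single bonds.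

The forecaster reasoned that opening up the ring system of partner A should cost it a partial stabilization and that partner B should be a modest reaction partner. It concluded that both points would weigh on the barrier. On the question of the two new bonds, the forecaster reasoned, mistakenly, that the ring oxygen should push electron density onto C3 and that the carbonyl should make C1 the more electrophilic end; in fact the ring oxygen donates to C7 and C1, and the carbonyl makes C3 the more electrophilic end. It argued that the aryl ring could delocalize charge or radical character at C2, so that the bond to C2 could lag. The forecaster judged the pairing of C3 with the methylene end C4 to be the strongly bonding interaction. It expected C3-C4 to be the short one of the two at the transition state and C1-C2 the long one. The forecaster assumed that the step would release energy in moderation and that the two forming bonds would average to ordinary cycloaddition distances. It concluded that the transition state would be central.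

For the energies that come next, barriers are counted from the separated molecules; unless something else is named they are given in electronic energy, in the gas phase, at ωB97M-V/def2-TZVP//B3LYP-D3(BJ)/def2-SVP. The calculation locates a saddle point with a single imaginary frequency of 552i cm-1, and the path runs in one stage. In the computed profile, the climb to that saddle point comes out as a barrier of 17.8 kcal/mol in electronic energy above the separated molecules at ωB97M-V/def2-TZVP//B3LYP-D3(BJ)/def2-SVP in the gas phase. The blind forecast of 24.0 kcal/mol for the barrier in electronic energy above the separated molecules at ωB97M-V/def2-TZVP//B3LYP-D3(BJ)/def2-SVP in the gas phase came out 6.2 kcal/mol too high. The step as a whole comes with a -29.2 kcal/mol reaction energy in electronic energy between the separate, relaxed molecules of the two sides at ωB97M-V/def2-TZVP//B3LYP-D3(BJ)/def2-SVP in the gas phase.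

The geometry of the saddle point is the next matter. The optimised structure has a C1-C2 distance of 2.47 Å at the transition state. The forecast of 2.55 Å for C1-C2 came out 0.08 Å too long, which counts as a hit. The other forming bond stands at a C3-C4 distance of 1.99 Å. The forecast of 2.12 Å for C3-C4 came out 0.13 Å too long, which counts as a hit. The finished bonds stand at a C1-C2 distance of 1.58 Å at the product end of the path and a C3-C4 distance of 1.54 Å.

To follow how far the bonds have come, a definition is needed: by bond order is meant the Wiberg bond order in the IAO basis, by charge the IAO charge, at B3LYP-D3(BJ)/def2-SVP. The saddle point shows a bond order of 0.26 for C1-C2 at the transition state and a bond order of 0.50 for C3-C4. Inside the ring of partner A the same structure has a bond order of 1.48 for C8-C7, a bond order of 1.40 for C1-C8 and a bond order of 1.29 for C7-C3. The vinyl group of partner B stands at a bond order of 1.41 for C2-C4. Charge passes between the partners as well: partner A has taken up 0.05 e of charge at the transition state, and partner B has given up 0.05 e of charge at the transition state. As for the sequence, along the path C3-C4 changes before C1-C2. In terms of progress, C1-C2 has made 28% of its change in bond order at the transition state, and C3-C4 has made 51% of its change in bond order. On average the two forming bonds stand at 40% of their change in bond order. Next comes a synchronicity of 0.71 at the transition state. The blind forecast that the transition state would be central does not hold: the saddle point is early.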